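Two reactions stand side by side, the first reaction `O=[C:8](/[CH:11]=[CH:12]\O)[CH:7](O)O>>O=[C:8]=[CH:11][C@H:12](O)[CH:7](O)O` and the second reaction `O=C1[CH2:13][O:1][C@H:9]2C[C@@H:3]12>>[O-]C1=[CH:13][O+:1]=[CH:9]C[CH2:3]1`. What gap separates the barrier of the carbon shift that turns an open-chain enol ketone into a ketene from the barrier of the hydrogen shift that opens the cyclopropane ring of a fused ketone, at both ends of the series from electronic energy to free energy?

The molecule of the first reaction is an open chain of four carbons. C8 is a ketone carbon on the inside of the chain. On one side of it stands C7, a carbon that bears two hydroxyl groups. On the other side stands C11, joined by a double bond to C12, and C12 bears a hydroxyl group of its own. That end of the chain is an enol.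

The change in this molecule is a shift of C7 along the chain. C7-C8 breaks and C7-C12 forms. C8-C11 rises to a double bond, and C12-C11 drops to a single bond. C8 keeps its oxygen and ends with two double bonds, one to that oxygen and one to C11: this end of the product is a ketene. C12 now carries its hydroxyl group, its hydrogen, C11 and C7, and the product is drawn with a defined stereocentre there. Every hydrogen stays on the atom that carries it at the start, on C7, C11 and C12 and on the hydroxyl oxygens. In the calculation, the reacting atoms form a ring of four atoms at the transition state; these atoms are C7, C8, C11 and C12.

The molecule of the second reaction is a bicyclic ketone. A five-membered ring holds the ketone carbon, C13, O1, C9 and C3. A cyclopropane ring shares C9 and C3 with it, and its third atom is a methylene carbon with no label. C13 is a methylene carbon between the ketone carbon and the ring oxygen O1, and H13 is one of its hydrogens. C3 stands next to the ketone carbon, and C9 stands next to O1.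

The change here moves H13 from C13 to C3. C13-H13 breaks and C3-H13 forms, and C9-C3 breaks in the same step. The cyclopropane ring is gone, and one ring of six atoms is left: the carbon that held the ketone oxygen, C13, O1, C9, the methylene carbon and C3. O1-C9 rises to a double bond, and O1 carries a formal positive charge in the drawing. The oxygen of the former ketone ends singly bonded and carries a formal negative charge, and its carbon is now drawn with a double bond to C13. C3 ends as a methylene carbon with the former H13 on it.

Read off the drawings, both molecules are neutral overall and both start as ketones. The first reaction has four carbons and four oxygens, the second reaction five carbons and two oxygens. The first reaction runs from an open chain to an open chain and carries hydroxyl groups from start to end. The second reaction runs from two fused rings to a single ring, and its product is drawn with a pair of formal charges. In each reaction a carbon-carbon bond breaks.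

Set against each other, one or more of the bonds that form or break in the second reaction end at a hydrogen atom, in the first reaction none does; both start from one molecule and end as one; the two are paired because their electronic barriers lie within 5.0 kcal/mol, their heavy atoms within three, they share no molecule and are not of one class.

All barriers here stand at ωB97M-V/def2-TZVP on geometries from B3LYP-D3(BJ)/def2-SVP in the gas phase; each barrier is counted from the minimum at the reactant end of the path. A frequency calculation at B3LYP-D3(BJ)/def2-SVP gives the zero-point and thermal terms; the temperature is 298.15 K.

For the first reaction, in kcal/mol: 90.4 in electronic energy, 87.0 with zero-point energy, 87.1 as an enthalpy, 87.0 as a free energy (harmonic, 1 atm), 86.9 as a free energy (low modes after Grimme, 1 M).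

The barrier of the second reaction, kind by kind, in kcal/mol: 91.4 (electronic energy), 86.8 (with zero-point energy), 86.8 (enthalpy), 86.9 (free energy, harmonic, 1 atm), 86.8 (free energy, low modes after Grimme, 1 M).

A move of the standard state from 1 atm to 1 M changes neither free-energy barrier: one species goes in and one saddle point comes out in each reaction. What is left of the last step once the standard state is set aside, about 0.0 in the first reaction and about 0.0 kcal/mol in the second, is the low modes' treatment after Grimme.

The two barriers lie within 1.0 kcal/mol of each other at both ends of the series, in electronic energy and in free energy (low modes after Grimme, 1 M). Zero-point energy changes the first reaction's barrier less the second's by +1.2, the step to enthalpy by +0.1, the step to free energy by -0.2 and the last step by 0.0 kcal/mol: +1.1 kcal/mol in all, from -1.0 kcal/mol in electronic energy to +0.1 kcal/mol in free energy (low modes after Grimme, 1 M); a plus raises the first reaction's barrier against the second's. No other step moves the gap as far as zero-point energy does; among pairs of this kind (a hydrogen at the changing bonds in one reaction alone; both from one molecule to one) chosen as this one is, computed alike, in which one step leads at all, it is that step in 74 of every 100. Adding zero-point energy moves the second reaction's barrier by -4.6 and the first reaction's by -3.4 kcal/mol: the second reaction's step is the lower.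

C13-H13 sits on the methylene carbon of the five-membered ring, between O1 and the ketone carbon.

As drawn, the first reaction starts with six bonds to hydrogen, the second with six. The first reaction has six modes above 2,500 cm-1 in the reactant and six at the saddle point; the second has six and five; in both the first count equals the number of bonds to hydrogen atoms; the second reaction has one such mode fewer at its saddle point and one bond to hydrogen that breaks, C13-H13; the first reaction has none fewer and none that breaks. The modes above 2,500 cm-1 move the first reaction's barrier by -0.1 and the second's by -4.2 kcal/mol: the second reaction's part is the lower; all other modes together move the first's by -3.3 and the second's by -0.4 kcal/mol.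

In this pair, as in 79 of 100 of its kind, the lower zero-point step is that of the reaction with a hydrogen among the atoms whose bonds form or break; here every pair of the kind is counted, whichever step leads, and only the two zero-point steps are compared. The modes above 2,500 cm-1 are the stretches of the bonds to hydrogen; in the second reaction the hydrogen whose bond breaks has no such stretch at the saddle point, and that stretch's zero-point energy comes off the barrier; of the gap of 4.1 kcal/mol that the modes above 2,500 cm-1 put between the two zero-point steps, all other modes together close 2.9 kcal/mol again.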